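In `c1ccc(O[C@@H:5]2[N:9]=[CH:4][CH2:8]2)cc1>>c1ccc(O/[CH:5]=[N:9]/[CH:4]=[CH2:8])cc1`, a phenoxy group sits on C5 through its oxygen, and C5 also carries one hydrogen, N9 and C8. N9 has no hydrogen and is joined by a double bond to C4, which holds one hydrogen. C8 is a methylene carbon between C4 and C5. These atoms close a four-membered ring, and neither side of the reaction bears a formal charge.

Which ring bond is lost? On the right-hand side the atoms run as an open chain from the phenoxy oxygen: C5, N9, C4, C8. C5 and C8 stand at opposite ends of that chain, so C8-C5 breaks and the ring opens. The bond that breaks ends at the carbon bearing the phenoxy group.

What becomes of the double bond in the ring? On the right-hand side, C4-N9 drops to a single bond. N9-C5 rises to a double bond, and C8-C4 rises to a double bond. The chain thus has a double bond at each end and a single bond between them, with C8 as a methylene end.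

Does anything enter, leave or shift outside the ring? Both sides hold the same atoms, so the two structures are isomers. Each hydrogen stays on its carbon, the phenoxy group stays on C5, and no bond of the phenyl ring changes. C5 carries four different groups on the left and three on the right: its hydrogen, the oxygen and N9.

How high is the saddle point between these two structures, and how far does that height differ from one surrounding to another?

No structure was relaxed in a solvent: each number there rests on single points at the gas-phase geometries and is set against the gas phase; energies are electronic, at B3LYP-D3(BJ)/def2-SVP, the barrier counted from the minimum at the reactant end of the path; 0.5 kcal/mol or less counts as about the same.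

In the calculation, the ring opening faces a barrier of 22.6 kcal/mol in the gas phase.

The conductor-like model raises the barrier by 1.4 kcal/mol in acetonitrile and raises it by 0.8 kcal/mol in toluene.

SMD raises the barrier by 2.2 kcal/mol in acetonitrile and raises it by 1.3 kcal/mol in toluene.

The two continuum models part most for acetonitrile: SMD gives a barrier 0.8 kcal/mol higher than the conductor-like model.

Charges are IAO charges.

The labelled atoms are the ring atoms as drawn, C5, N9, C4 and C8, where C8-C5 breaks, C4-N9 drops to a single bond, and N9-C5 and C8-C4 rise to double bonds.

Signs aside, the labelled atoms bear 0.11 e more charge at the transition state than at the reactant end of the path.

In every 100 steps computed alike whose labelled atoms bear over 0.10 e more charge, signs aside, at the transition state, acetonitrile in the conductor-like model lowers the barrier in 64, raises it in 15 and leaves it about the same in 21: this step belongs to the 15 with the higher barrier; in SMD acetonitrile raises this step's barrier.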